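`C[C:3](=[S:6])[O:1][c:5]1cccc(C=O)c1`

The reacting carbon C5 is a member of a benzene ring and carries O1, and a formyl group stands on the same ring, meta to C5. O1 joins the ring to C3, a thiocarbonyl carbon that bears a methyl group and is double-bonded to S6. The reaction as drawn is `C[C:3](=[S:6])[O:1][c:5]1cccc(C=O)c1>>C[C:3]([S:6][c:5]1cccc(C=O)c1)=[O:1]`. As drawn, from left to right, this step is a 1,3 shift of an aryl group from oxygen to sulfur in O-aryl thiono compounds. In the reactant, S6 stands three bonds from C5, along the chain through C3 and O1. The step joins the two ends of that chain: C5-S6 forms and C5-O1 breaks. Within the chain, O1-C3 rises to a double bond and C3-S6 drops to a single bond. The product, `C[C:3](=[O:1])[S:6][c:5]1cccc(C=O)c1`, carries sulfur at the ring carbon C5: S6 now links the ring to C3, and C3 bears O1 as a carbonyl oxygen. Both barriers are electronic energies in the gas phase, counted from the reactant at its lowest located minimum, on geometries from B3LYP-D3(BJ)/def2-SVP. At B3LYP-D3(BJ)/def2-SVP this step's barrier is 40.9 kcal/mol, at ωB97M-V/def2-TZVP 43.0 kcal/mol: a move by +2.1 kcal/mol. The median move among 253 steps of its class computed alike is +1.6 kcal/mol; eight of ten moves range from +1.0 kcal/mol to +2.2 kcal/mol: this step lies inside that span. Take what B3LYP-D3(BJ)/def2-SVP gives for the barrier of a next step computed alike, add the class's median, and the result estimates the ωB97M-V/def2-TZVP barrier within an allowance of 0.6 kcal/mol: among the steps counted the allowance covered eight of ten or more. This step's own barriers, 40.9 kcal/mol at B3LYP-D3(BJ)/def2-SVP and 43.0 kcal/mol at ωB97M-V/def2-TZVP, differ by 2.1 kcal/mol; the sum with the median is 42.5 kcal/mol, 0.5 kcal/mol the distance left: within the allowance. None of the 253 steps counted is this step.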